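Both paths start from the same two molecules, `C/[N+:5]([O-:1])=[CH:3]/c1cccc(C#N)c1` and `FC(F)[C:9]#[CH:8]`. In the molecule with the phenyl ring, C3 carries a hydrogen and the ring with its cyano group, N5 carries a methyl group and a formal positive charge, and O1 carries a formal negative charge. In the other molecule, C8 carries a hydrogen and C9 carries the difluoromethyl group. Each path joins C3 and O1 to those two carbons. C3-N5 drops to a single bond, C8-C9 drops to a double bond, and a five-membered ring closes.

What has to be known, then, is which carbon goes where. The substituted carbon at oxygen path is `C/[N+:5]([O-:1])=[CH:3]/c1cccc(C#N)c1.FC(F)[C:9]#[CH:8]>>C[N:5]1[O:1][C:9](C(F)F)=[CH:8][C@@H:3]1c1cccc(C#N)c1`: C3-C8 and O1-C9 form, and C9 ends up bonded to oxygen in `CN1OC(C(F)F)=C[C@@H]1c1cccc(C#N)c1`. The substituted carbon at carbon path is `C/[N+:5]([O-:1])=[CH:3]/c1cccc(C#N)c1.FC(F)[C:9]#[CH:8]>>C[N:5]1[O:1][CH:8]=[C:9](C(F)F)[C@H:3]1c1cccc(C#N)c1`: C3-C9 and O1-C8 form, and C9 ends up bonded to C3 in `CN1OC=C(C(F)F)[C@H]1c1cccc(C#N)c1`. How far has each new bond come at its transition state? How high is each barrier? Does the gap between the barriers depend on the method?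

Distances are the plainest evidence, and at each saddle point the reacting atoms form a ring of five atoms. The optimised structure of the path with C9 on oxygen has lengths of 2.19 Å for C3-C8 and 2.06 Å for O1-C9 at the transition state of the substituted carbon at oxygen path. Its rival has lengths of 2.25 Å for C3-C9 and 2.01 Å for O1-C8 at the transition state of the substituted carbon at carbon path.

A distance needs a bond order beside it before a sceptic can say how much of a bond exists. Here, the bond orders are of Wiberg's kind, in the IAO basis, at B3LYP-D3(BJ)/def2-SVP. On that measure, C3-C8 has made 35% of its change in bond order at the transition state of the substituted carbon at oxygen path, and O1-C9 has made 31% of its change in bond order. For the rival, C3-C9 has made 30% of its change in bond order at the transition state of the substituted carbon at carbon path, and O1-C8 has made 33% of its change in bond order.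

Heights are the next thing to know, and they need a common zero. For the energies here, the level is ωB97M-V/def2-TZVP//B3LYP-D3(BJ)/def2-SVP in the gas phase, the energies are given in electronic energy and a barrier is counted from the separated molecules, unless something else is named. Both barriers start from the same pair of molecules. In the calculation, going from the substituted carbon at oxygen path to the substituted carbon at carbon path lowers the barrier in electronic energy above the separated molecules at ωB97M-V/def2-TZVP//B3LYP-D3(BJ)/def2-SVP in the gas phase by 1.2 kcal/mol, from 11.9 kcal/mol to 10.7 kcal/mol. On these barriers, the substituted carbon at carbon path is favoured over the substituted carbon at oxygen path, of the paths computed.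

What sets the two transition states apart? Take the balance of the new bonds within the path with C9 on C3: at the transition state of the substituted carbon at carbon path, O1-C8 and C3-C9 are about equally far along. As for the place of the saddle points along the paths, the transition state is early in both paths.

And the products? Computed from the relaxed molecules, the reaction energy in electronic energy between the separate, relaxed molecules of the two sides at ωB97M-V/def2-TZVP//B3LYP-D3(BJ)/def2-SVP in the gas phase on the substituted carbon at carbon path, -52.0 kcal/mol, is lower than that on the substituted carbon at oxygen path, -49.6 kcal/mol.

One check remains: does the gap survive when the energies come from the method that supplied the geometries? The answer is in the comparison of those barriers: the barrier in electronic energy above the separated molecules at B3LYP-D3(BJ)/def2-SVP in the gas phase on the substituted carbon at carbon path, 6.1 kcal/mol, is lower than that on the substituted carbon at oxygen path, 7.9 kcal/mol.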